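Take the drawing `Cc1ccc([C:4](/[CH:5]=[C:7](/C)[O:8][CH:3]=O)=[O:6])cc1>>Cc1ccc(/[C:4](=[CH:5]/[C:7](C)=[O:8])[O:6][CH:3]=O)cc1` and start on its left side. C4 is a ketone carbon: it holds O6 as its carbonyl oxygen, carries a para-tolyl ring and is joined to C5. C5 bears one hydrogen and is double-bonded to C7. C7 carries a methyl group and O8, and O8 is capped by C3, the carbon of a formyl group, with one hydrogen and its own carbonyl oxygen. Reading that as a synthetic chemist, I see an aryl ketone at one end of the chain and an enol formate at the other. As drawn, from left to right, this step is a 1,5-shift of an acyl group between the two oxygens of an enol ester of a 1,3-dicarbonyl compound.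

The reacting atoms make up a five-atom chain, O6, C4, C5, C7 and O8, with C3 hanging from its O8 end. The formyl group is what travels: C3 keeps its hydrogen and its carbonyl oxygen and changes its partner. O8-C3 breaks and O6-C3 forms, so one bond breaks and one forms. The remaining change runs along the chain. C4-C5 rises to a double bond, C5-C7 drops to a single bond, C7-O8 rises to a double bond and O6-C4 drops to a single bond. The para-tolyl ring and the methyl group on C7 are onlookers: none of their bonds changes, and C5 keeps its one hydrogen. On the right stands an isomer of the starting molecule: O6 now links C4 to the formyl group, C4 is the enol carbon with the para-tolyl ring, and O8 is the carbonyl oxygen of an acetyl group on C5.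

Electronic energies in the gas phase, barriers from the reactant at its lowest located minimum; both levels on geometries from B3LYP-D3(BJ)/def2-SVP. -1.6 kcal/mol: by so much this step's barrier moves from M06-2X/def2-TZVP, 12.9 kcal/mol, to ωB97M-V/def2-TZVP, 11.3 kcal/mol. Eight of ten of the 160 steps of its class computed alike show a move between -2.6 kcal/mol and -1.7 kcal/mol, with a median of -2.1 kcal/mol: this step lies over the upper end of that span. The barrier at M06-2X/def2-TZVP with the class's median added came within 0.5 kcal/mol of the barrier at ωB97M-V/def2-TZVP in eight of ten or more of these steps: allow for as much on a next step of the class. Held against this step: the sum, 10.8 kcal/mol, lies 0.5 kcal/mol from the barrier at ωB97M-V/def2-TZVP, 11.3 kcal/mol: inside the allowance.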